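Which bonds have to be made and broken in `C[c:5]1o[cH:2][c:3](N)[c:6]1N>>C[C:5]12O[CH:2]1[C:3](N)=[C:6]2N`, and how is the barrier of this step corrected?

The bonds that change in this step: a carbon-carbon bond forms, an aromatic carbon-carbon bond becomes a double bond, two aromatic carbon-carbon bonds become single bonds and two aromatic carbon-oxygen bonds become single bonds; the members of its class, steps that start from one molecule, drawn from a public data set and recomputed here, share this pattern. The class takes in which changing bonds share an atom and leaves out all else in a structure; in size the members go up to 10 non-hydrogen atoms.

C5-C2 is the one bond to be made, and it joins the two carbons bonded to the ring oxygen. No bond breaks outright in the drawing of the step. With alternating bonds drawn in the reactant, C5-C6 and C3-C2 are the double bonds and C6-C3 is the single bond. C5-C6 drops to a single bond, C3-C2 drops to a single bond, and C6-C3 rises to a double bond.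

The reactant is a furan with three substituents, and all four reacting atoms are its ring carbons. Going round the five-membered ring from the oxygen, one meets C5, C6, C3 and C2. C5 bears a methyl group, C2 a hydrogen, and C3 and C6 an amino group each.

The product is bicyclic. C5, C2 and the oxygen form a new three-membered ring, C5, C2, C3 and C6 form a new four-membered ring, and the two rings share C5-C2. C5 now bears the methyl group and C2 the hydrogen, each as a saturated ring carbon, while the amino groups on C3 and C6 stand on the new double bond.

In this class one molecule passes through the saddle point; level, geometries and harmonic frequencies: B3LYP-D3(BJ)/def2-SVP; an ideal gas, 298.15 K, 1 atm; barriers count from the minimum at the reactant end of the path. Zero-point energy, thermal enthalpy and entropy all change on the way up; the first two changes, and minus the temperature times the third, make the electronic barrier a free energy of activation. This step has an electronic barrier of 93.2 kcal/mol; in free energy it stands at 89.8 kcal/mol: a correction of -3.4 kcal/mol. One molecule keeps its translation and nearly all its rotation: the entropy term alone comes to -0.5 kcal/mol. The class is counted over 57 steps: their median correction is -2.7 kcal/mol, and four in five of them fall between -3.5 kcal/mol and -1.8 kcal/mol; the step told here lies inside that range. A margin of 0.9 kcal/mol around the electronic barrier less 2.7 kcal/mol took in at least four in five of these steps: keep it for a further step. Checked on this step itself: 90.5 kcal/mol from the rule, 89.8 kcal/mol from the calculation, a distance of 0.7 kcal/mol, inside the margin.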